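Before anything is claimed, look at what the drawing itself offers: `C[C:6](C)=[S+:8][O-:7].COC[C:3]#[C:1]C>>COC[C:3]1=[C:1](C)[O:7][S:8][C:6]1(C)C`. C6 carries two methyl groups and is double-bonded to S8, which holds O7. Across the triple bond, C3 carries a methoxymethyl group and C1 a methyl group. The step drawn here, read from left to right, is a 1,3-dipolar cycloaddition of a sulfine (a thiocarbonyl oxide) to an alkyne. Partner A is `C[C:6](C)=[S+:8][O-:7]`, which bears C6, O7 and S8, and partner B is `C[C:1]#[C:3]COC`, which bears C1 and C3.

What has to change? Two bonds form, C6-C3 and O7-C1. The product has a five-membered ring made of C3, C1, O7, S8 and C6. C6-S8 is double on the left and single in the product, and C3-C1 is triple on the left and double in the product. The drawing records only the two ends of the path, and the rest has to be asked. How long are the new bonds at the transition state? How far have they come? Does anything lie between the two ends, or is there a single climb?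

A word on terms is owed here: the charges are IAO charges and the bond orders are of Wiberg's kind, in the IAO basis, at B3LYP-D3(BJ)/def2-SVP. The optimised saddle point has lengths of 2.25 Å for C6-C3 and 2.16 Å for O7-C1 at the transition state. For comparison, the finished ring has C6-C3 at 1.53 Å at the product end of the path and O7-C1 at 1.36 Å. How far is that in bond order? The bond order of C6-C3 at the transition state, 0.33, and that of O7-C1, 0.29, are about the same, and the two forming bonds have made 30% of their change in bond order on average at the transition state. And the bonds already present in the partners? The calculation has a C6-S8 bond order of 1.29 and a C3-C1 bond order of 2.39. Where does this point lie between the two ends? The saddle point is early, and the path runs in one stage.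

How high is the climb to it? The setting, unless another is named: electronic energy, ωB97M-V/def2-TZVP//B3LYP-D3(BJ)/def2-SVP, the gas phase, with a barrier measured from the complex of the two partners. The calculation gives a barrier of 28.6 kcal/mol above the complex of the two partners, in electronic energy at ωB97M-V/def2-TZVP//B3LYP-D3(BJ)/def2-SVP in the gas phase.

A single figure leaves open what it is made of, so two further questions remain. Which partner gives electrons at the saddle point? Partner B has given up 0.04 e of charge at the transition state, and partner A has taken up 0.04 e of charge at the transition state. The orbitals speak to the same question: the gap from the HOMO of partner B to the LUMO of partner A at B3LYP-D3(BJ)/def2-SVP, 5.2 eV, is smaller than the gap from the HOMO of partner A to the LUMO of partner B at B3LYP-D3(BJ)/def2-SVP, 7.2 eV. What does it cost to bend each partner into shape? The electronic distortion energy of partner A at B3LYP-D3(BJ)/def2-SVP in the gas phase, 15.7 kcal/mol, is larger than that of partner B, 11.8 kcal/mol. Against those costs stands an electronic interaction energy of -13.6 kcal/mol between the two distorted partners at the transition state at B3LYP-D3(BJ)/def2-SVP in the gas phase.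

Where does the step end? The path closes with a reaction energy of -42.7 kcal/mol between the minima at the two ends of the path, in electronic energy at ωB97M-V/def2-TZVP//B3LYP-D3(BJ)/def2-SVP in the gas phase.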